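A: Take the isobutyl member, `CC(C)C/[C:8](=[CH:4]/[CH:7]=[N:9]/C)[CH3:1]`: C1 is a methyl carbon bonded to C8, and C8 also bears the isobutyl group. C8 is double-bonded to C4, C4 is joined to C7, and C7 is double-bonded to N9, which bears a methyl group.

B: And the other member?

A: `C/[N:9]=[CH:7]/[CH:4]=[C:8](/c1cccc([N+](=O)[O-])c1)[CH3:1]` has the same chain, with a 3-nitrophenyl group on C8 in place of the isobutyl group.

B: Where does that group sit relative to the bonds that change?

A: The reaction as drawn is `CC(C)C/[C:8](=[CH:4]/[CH:7]=[N:9]/C)[CH3:1]>>CC(C)C[C:8](/[CH:4]=[CH:7]\[NH:9]C)=[CH2:1]`. H1 leaves C1 and lands on N9: the H1-C1 bond breaks and the H1-N9 bond forms. C1-C8 rises to a double bond, C8-C4 drops to a single bond, C4-C7 rises to a double bond and C7-N9 drops to a single bond. The varied group stands on C8, next to C1, the atom that gives up H1.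

B: What would one expect from the structures alone?

A: The forecaster reasoned that the pull of the nitro group should matter little, with C8 at a node-like position of the five-atom array. It reasoned that conjugation should matter more. The forecaster pictured the aryl ring overlapping with the developing pi system at the transition state and with the new double bond in the product. The isobutyl chain would offer only weak help. The aryl group should also favour the near-planar arrangement that the transfer requires. It expected less reorganization from the lowest reactant minimum. The forecaster expected the 3-nitrophenyl member to have the lower barrier and gave a size for the gap. Here the level is ωB97M-V/def2-TZVP//B3LYP-D3(BJ)/def2-SVP in the gas phase, energies are told in electronic energy and a barrier is measured from the reactant at its lowest located minimum, save where something else is named. The blind forecast that the 3-nitrophenyl member would have the lower barrier holds: the barrier in electronic energy above the reactant at its lowest located minimum at ωB97M-V/def2-TZVP//B3LYP-D3(BJ)/def2-SVP in the gas phase for the 3-nitrophenyl member, 27.4 kcal/mol, is lower than that for the isobutyl member, 30.7 kcal/mol.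

B: And the size of the gap?

A: The blind forecast of 2.0 kcal/mol for the gap by which the 3-nitrophenyl member would lie below the other, both barriers taken in electronic energy above the reactant at its lowest located minimum at ωB97M-V/def2-TZVP//B3LYP-D3(BJ)/def2-SVP in the gas phase, came out 1.3 kcal/mol too small, which counts as a hit.

B: Put it from the isobutyl side.

A: In the calculation, the barrier in electronic energy above the reactant at its lowest located minimum at ωB97M-V/def2-TZVP//B3LYP-D3(BJ)/def2-SVP in the gas phase of the isobutyl member lies 3.3 kcal/mol above that of the 3-nitrophenyl member.

B: Now the two transition states. Take H1-C1, on the atom next to the varied group, and then H1-N9.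

A: The bond orders are of Wiberg's kind, in the IAO basis, at B3LYP-D3(BJ)/def2-SVP. H1-C1 and H1-N9 are about equally far along at the transition state of the isobutyl member, and at the transition state of the 3-nitrophenyl member, H1-C1 and H1-N9 are about equally far along.

B: And set side by side, distances included?

A: The two members are about the same in the H1-N9 distance, the H1-C1 distance, the share of its change in bond order that H1-N9 has made and the share of its change in bond order that H1-C1 has made, all at the transition state.

B: Where on the path does the saddle point stand?

A: The transition state is central in both members.

B: Where does each step end?

A: Computed from end to end, the reaction energy in electronic energy between the reactant and the product, each at its lowest located minimum at ωB97M-V/def2-TZVP//B3LYP-D3(BJ)/def2-SVP in the gas phase for the 3-nitrophenyl member, 1.7 kcal/mol, is lower than that for the isobutyl member, 6.8 kcal/mol.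

B: And the barriers with the functional used for the geometries?

A: There, the barrier in electronic energy above the reactant at its lowest located minimum at B3LYP-D3(BJ)/def2-SVP in the gas phase for the 3-nitrophenyl member, 24.2 kcal/mol, is lower than that for the isobutyl member, 26.2 kcal/mol.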